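How do the two reactions below compare, from the bonds that change to the computed numbers for each?

The first reaction is `C1=N[CH2:5][CH2:9][O:1]1>>C(=N/[CH3:5])/[O+:1]=[CH-:9]`, and the second reaction is `C[N:7](C)[N:4](C)[CH:3](C)[OH:10]>>C[N:7](C)[CH:3](C)[N:4](C)[OH:10]`.

Take the named atoms of the first reaction. Its reactant is a five-membered ring that holds one oxygen and one nitrogen. O1 is the ring oxygen: it is bonded to C9 and to a ring carbon that carries a hydrogen and a double bond to the ring nitrogen. C9 is a ring methylene carbon, bonded to O1 and to C5. H9 is one of the hydrogens on C9. C5 is the neighbouring ring methylene carbon, bonded to C9 and to the ring nitrogen. The ring bears no group beyond its hydrogens, which sit on C9, on C5 and on the carbon between the oxygen and the nitrogen.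

Now the named atoms of the second reaction. Its reactant is an open chain. N7 is the nitrogen of a dimethylamino group: it carries two methyl groups and is bonded to N4. N4 carries one methyl group and stands between N7 and C3. The two nitrogens make up a hydrazine unit. C3 is a carbon with four different partners: a methyl group, a hydrogen, N4 and O10. O10 is the oxygen of a hydroxyl group. The hydrogens of this reactant sit on the methyl groups, on C3 and on O10.

The first reaction opens the ring. Here C9-C5 breaks, and the five-membered ring is gone. C9-H9 breaks as well, and C5-H9 forms: H9 has moved from C9 to C5. C5 is now the carbon of a methyl group on the nitrogen. C9 keeps O1 and one hydrogen. C9-O1 rises to a double bond, and the drawn product puts a formal plus charge on O1 and a formal minus charge on C9. The carbon-nitrogen double bond of the ring is still there in the product. What stands at the end is an open chain that was absent at the start: a methyl group on nitrogen, the carbon-nitrogen double bond, then O1, then C9 at the chain end. At the transition state C5, C9 and H9 form a ring of three atoms, and C9-O1, a bond that changes, lies outside it.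

The second reaction swaps two groups between neighbouring atoms. Here C3-O10 breaks and N4-N7 breaks. C3-N7 forms and N4-O10 forms. The hydroxyl group has passed from C3 to N4, and the dimethylamino group has passed from N4 to C3. At the transition state C3, N4, N7 and O10 form a ring of four atoms. In the drawn product C3 bears the dimethylamino group, its methyl group, its hydrogen and N4, while N4 bears its methyl group, C3 and the hydroxyl group. New at the end are a carbon with two nitrogens on it and a hydroxylamine unit; the hydrazine unit is gone.

The drawings show some points in common. Each product holds the same atoms as its reactant, each reaction breaks two bonds, and each moves something to a neighbouring atom: a hydrogen in the first reaction, a hydroxyl group and a dimethylamino group in the second reaction. They part in other points. The first reaction starts from a ring and ends in an open chain, and the second reaction starts and ends in an open chain. The first reaction forms one bond and the second reaction forms two. The drawn product of the first reaction carries formal charges, and the drawn product of the second reaction carries none.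

Set side by side, in the first reaction a hydrogen is among the atoms whose bonds form or break, in the second reaction none is; both start from one molecule and end as one; the two are paired because their electronic barriers lie within 5.0 kcal/mol, their heavy atoms within three, they share no molecule and are not of one class.

The level is ωB97M-V/def2-TZVP on geometries from B3LYP-D3(BJ)/def2-SVP in the gas phase throughout; each barrier is counted from the minimum at the reactant end of the path. Temperature 298.15 K; zero-point and thermal terms from a frequency calculation at B3LYP-D3(BJ)/def2-SVP.

The barrier of the first reaction, kind by kind, in kcal/mol: 89.5 (electronic energy), 84.7 (with zero-point energy), 84.7 (enthalpy), 84.8 (free energy, harmonic, 1 atm), 84.7 (free energy, low modes after Grimme, 1 M). For the second reaction, in kcal/mol: 88.5 in electronic energy, 85.1 with zero-point energy, 85.4 as an enthalpy, 85.2 as a free energy (harmonic, 1 atm), 84.9 as a free energy (low modes after Grimme, 1 M).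

Moving the standard state from 1 atm to 1 M leaves both free-energy barriers as they are: in each reaction one species goes in and one saddle point comes out. Apart from the standard state, the last step moves the first reaction's barrier by -0.1 and the second's by -0.3 kcal/mol: the low modes' treatment after Grimme.

In electronic energy and in free energy (low modes after Grimme, 1 M) alike the two barriers lie within 1.0 kcal/mol of each other. Zero-point energy gives -1.4, the step to enthalpy -0.3, the step to free energy +0.3 and the last step +0.2 kcal/mol to the first reaction's barrier less the second's: in sum -1.2 kcal/mol, from +1.0 kcal/mol in electronic energy to -0.2 kcal/mol in free energy (low modes after Grimme, 1 M); a plus raises the first reaction's barrier against the second's. Of the four steps zero-point energy moves the gap most; among pairs of this kind (a hydrogen at the changing bonds in one reaction alone; both from one molecule to one) chosen as this one is, computed alike, in which one step leads at all, it is that step in 74 of every 100. With zero-point energy the first reaction's barrier changes by -4.8 and the second reaction's by -3.4 kcal/mol: the lower step is the first reaction's.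

C9-H9 sits at the ring carbon that carries O1, next to C5, in the reactant as drawn. As drawn, the first reaction starts with five bonds to hydrogen, the second with fourteen. Above 2,500 cm-1 the first reaction has five modes in the reactant and four at the saddle point, the second fourteen and fourteen; in both the first count equals the number of bonds to hydrogen atoms; the first reaction has one such mode fewer at its saddle point and one bond to hydrogen that breaks, C9-H9; the second reaction has none fewer and none that breaks. The modes above 2,500 cm-1 move the first reaction's barrier by -4.6 and the second's by +0.6 kcal/mol: the first reaction's part is the lower; all other modes together move the first's by -0.2 and the second's by -4.0 kcal/mol. In this pair, as in 79 of 100 of its kind, the lower zero-point step is that of the reaction with a hydrogen among the atoms whose bonds form or break; here every pair of the kind is counted, whichever step leads, and only the two zero-point steps are compared. The modes above 2,500 cm-1 are the stretches of the bonds to hydrogen; in the first reaction the hydrogen whose bond breaks has no such stretch at the saddle point, and that stretch's zero-point energy comes off the barrier; of the gap of 5.2 kcal/mol that the modes above 2,500 cm-1 put between the two zero-point steps, all other modes together close 3.8 kcal/mol again.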